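Start with me at the reactant end of the path, before any bond has started to change. Two molecules stand there, and this is the step they enter: `C[N-:5][N+:7]#[C:1]C(F)(F)F.CN(C)[CH:8]=[CH2:4]>>CN(C)[C@H:8]1[C:1](C(F)(F)F)=[N:7][N:5](C)[CH2:4]1`. As drawn, from left to right, this step is a 1,3-dipolar cycloaddition of a nitrile imine to an alkene.

What is the molecule on the left? It is the nitrile imine `C[N-:5][N+:7]#[C:1]C(F)(F)F`, and its reacting part is a chain of three atoms: C1, N7 and N5. C1 is triple-bonded to N7, and N7 is singly bonded to N5. The formal charges stand on the two nitrogens, plus on N7 and minus on N5. What do these atoms bear? C1 carries a trifluoromethyl group, N5 carries a methyl group, and N7, in the middle of the chain, carries no group at all.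

The partner is the alkene `[CH2:4]=[CH:8]N(C)C`. Its double bond joins C8 and C4. C8 bears one hydrogen and a dimethylamino group, attached through that group's nitrogen. C4 is a methylene end, with two hydrogens.

Now look at the right-hand side, the product `C[N:5]1[CH2:4][C@@H:8](N(C)C)[C:1](C(F)(F)F)=[N:7]1`. Which atoms have met? Compare the labels. C1 now has C8 as a neighbour, so C1-C8 is a new bond. N5 now has C4 as a neighbour, so N5-C4 is a new bond. Those are the two bonds that form, and as drawn the step breaks none. What becomes of the multiple bonds? C1-N7 drops to a double bond. C8-C4 drops to a single bond. In the drawing of the product, no formal charge remains on either nitrogen.

The product's ring, as drawn, holds five atoms: C1, N7, N5, C4 and C8. Walk round it and you meet the same groups on the same atoms. The trifluoromethyl group stays on C1, the methyl group stays on N5, and the dimethylamino group stays on C8. C4 is a ring methylene between N5 and C8. The trifluoromethyl and dimethylamino groups now stand on neighbouring ring atoms, and C8 is drawn as a stereocentre.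

Between the two ends of the path lies the saddle point, where the reacting atoms form a ring of five atoms.

Energies are electronic, at B3LYP-D3(BJ)/def2-SVP in the gas phase, counted from the complex of the two partners; how far a bond has come means the share made of its change in Wiberg bond order between the path's two ends. The step has a barrier of 9.0 kcal/mol and a reaction energy of -57.8 kcal/mol. The saddle point in numbers: C1-C8 2.56 Å (bond order 0.19) and N5-C4 2.23 Å (bond order 0.29). There the two forming bonds have come 24% of their way on the mean; in its class, 273 steps computed alike, the median is 23% and eight of ten lie between 19% and 26%: this step lies inside that span. Up to a reaction energy of -56.0 kcal/mol, their median, these steps make up the more downhill half, with saddle points at a median of 22%; the other half at 25%: in this class the bonds have come less far at the saddle points of the more downhill steps; this step is of the more downhill half. Over 87 classes computed alike the classes' saddle points lie at a median of 27% in the most downhill third of the classes, by their median reaction energies (-107.9 kcal/mol to -31.5 kcal/mol), of 39% in the middle third and of 51% in the third at the uphill end (-9.5 kcal/mol to +39.7 kcal/mol); this step's class, at -56.0 kcal/mol, stands in the first third; for related steps textbooks know this direction, the more downhill the earlier the saddle point, as the Hammond postulate.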